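Let us begin with what the forecaster had on the board: the two structures and the bonds that change. It had no number from the calculation, neither an energy nor a distance nor an orbital. Here is the step: `CO[C:1]([C:9](C)=[CH2:5])=[CH2:3].FC[CH:4]=[O:7]>>CO[C:1]1=[C:9](C)[CH2:5][O:7][C@H:4](CF)[CH2:3]1`. The step drawn here, read from left to right, is a hetero-Diels-Alder reaction of a diene with a heterodienophile. Partner A is `[CH2:5]=[C:9](C)[C:1](=[CH2:3])OC`, which bears C1, C3, C5 and C9, and partner B is `[O:7]=[CH:4]CF`, which bears C4 and O7.

We take a moment over the drawing before anything else. A methoxy group stands on C1 and a methyl group on C9. The fluoromethyl group stands on C4, the carbonyl carbon. Two bonds form, C3-C4 and C5-O7, and they close a ring of six atoms with one oxygen in it. In the drawn product C1-C9 rises to a double bond. C3-C1, C9-C5 and C4-O7 each drop to a single bond.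

Now the forecaster's line of thought. The forecaster reasoned that the methoxy group on C1 would push electron density toward C3, with the methyl group on C9 adding a little more. It reasoned that the fluoromethyl group would make C4 a better electrophile. The forecaster expected a short C3-C4 distance at the transition state, since the nucleophilic and electrophilic centres would meet there. It expected C5-O7 to be still long, closing mainly later along the path. The forecaster reasoned that a transition state this uneven would be reached early. The forecaster thought that the methoxy group and the activated carbonyl would lower the barrier below that of an unactivated pair, and that the lack of a catalyst would keep it from being small.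

So what does the top of the path look like? The calculation locates a saddle point with a single imaginary frequency of 478i cm-1, and along the path the bonds change in one stage. Which atoms move in that mode? C3-C4 makes up 76% of the stretching of the two forming bonds in the imaginary mode, and C5-O7 makes up 24% of the stretching of the two forming bonds in the imaginary mode.

We take the carbon-carbon bond to begin with. The optimised structure has a C3-C4 distance of 1.90 Å at the transition state. The forecast of 2.05 Å for C3-C4 was 0.15 Å too long, which counts as a hit. The path ends with a C3-C4 distance of 1.53 Å at the product end of the path.

Turn now to the oxygen side of the ring. Here the saddle point shows a C5-O7 distance of 2.24 Å at the transition state. The forecast of 2.60 Å for C5-O7 was 0.36 Å too long. The path closes with a C5-O7 distance of 1.43 Å at the product end of the path.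

Distances place the atoms, and for the bonds themselves we want bond orders. The charges are IAO charges and the bond orders are of Wiberg's kind, in the IAO basis, at B3LYP-D3(BJ)/def2-SVP. Along the diene skeleton the calculation has C1-C9 with a bond order of 1.25 at the transition state, C3-C1 with a bond order of 1.30 and C9-C5 with a bond order of 1.58. The carbonyl shows C4-O7 with a bond order of 1.41. For the two new bonds, the bond order of C3-C4 at the transition state, 0.55, is larger than that of C5-O7, 0.25. Put as progress, C3-C4 has covered 56% of the way to its product bond order at the transition state, and C5-O7 has covered 25% of the way to its product bond order. On average the two forming bonds stand at 41% of their change in bond order. The blind forecast that the transition state would be early does not hold: this is a central transition state.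

Now the orbitals of the two partners. The gap from the HOMO of partner A to the LUMO of partner B at B3LYP-D3(BJ)/def2-SVP, 4.7 eV, is smaller than the gap from the HOMO of partner B to the LUMO of partner A at B3LYP-D3(BJ)/def2-SVP, 7.1 eV. Between the partners, partner A has given up 0.31 e of charge at the transition state, and partner B has taken up 0.31 e of charge at the transition state.

That leaves the energy, the question we have held back until now. Energies are given in electronic energy at ωB97M-V/def2-TZVP//B3LYP-D3(BJ)/def2-SVP in the gas phase and a barrier is counted from the separated molecules, unless something else is named. Bringing both molecules into their saddle-point shapes has a price: the electronic distortion energy of partner A at B3LYP-D3(BJ)/def2-SVP in the gas phase, 22.0 kcal/mol, is larger than that of partner B, 17.9 kcal/mol. The 22.0 kcal/mol of electronic energy to distort partner A, the 17.9 kcal/mol of electronic energy to distort partner B and the electronic interaction energy of -29.2 kcal/mol between them add up to the barrier of 10.7 kcal/mol in electronic energy above the separated molecules at B3LYP-D3(BJ)/def2-SVP in the gas phase. Looking across the whole step, we have a -26.9 kcal/mol reaction energy at ωB97M-V/def2-TZVP//B3LYP-D3(BJ)/def2-SVP in the gas phase, in electronic energy, between the separate, relaxed molecules of the two sides. How high is the climb? The calculation gives a barrier of 18.3 kcal/mol at ωB97M-V/def2-TZVP//B3LYP-D3(BJ)/def2-SVP in the gas phase, in electronic energy, above the separated molecules. The blind forecast of 20.0 kcal/mol for the barrier in electronic energy above the separated molecules at ωB97M-V/def2-TZVP//B3LYP-D3(BJ)/def2-SVP in the gas phase was 1.7 kcal/mol too high, which counts as a hit.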